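Read the groups off the drawn reaction, `COC(=O)[N-:5][N+:9](C)=[CH2:2].C/[CH:4]=[CH:8]\C=O>>COC(=O)[N:5]1[N:9](C)[CH2:2][C@H:4](C)[C@@H:8]1C=O`. N5 carries a carbamate group and a formal negative charge. N9 carries a methyl group and a formal positive charge, and the methylene end C2 is double-bonded to it. On the alkene, C4 carries a methyl group and C8 carries the formyl group. C2-C4 and N5-C8 form. C2-N9 drops to a single bond. C4-C8 drops to a single bond. The product holds a five-membered ring.

The step drawn here, read from left to right, is a 1,3-dipolar cycloaddition of an azomethine imine to an alkene.

What should the structures lead one to expect? The carbamate group should spread the charge on N5 into its carbonyl and temper the dipole. The cis substitution of the alkene should add to the barrier as well. The forecaster expected a carbon-carbon pi bond and a carbon-nitrogen pi bond to give way to two sigma bonds in a ring free of serious tension. Lost delocalisation in the dipole and the cis neighbours on the ring should trim the energy released, but the step should still run strongly downhill.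

How high is the barrier? Energies are given in electronic energy at ωB97M-V/def2-TZVP//B3LYP-D3(BJ)/def2-SVP in the gas phase and a barrier is counted from the separated molecules, unless something else is named. The path computed for this step runs through the exo saddle point. The calculation finds a barrier that comes to 4.5 kcal/mol above the separated molecules, in electronic energy at ωB97M-V/def2-TZVP//B3LYP-D3(BJ)/def2-SVP in the gas phase. The blind forecast of 15.0 kcal/mol for the barrier in electronic energy above the separated molecules at ωB97M-V/def2-TZVP//B3LYP-D3(BJ)/def2-SVP in the gas phase was 10.5 kcal/mol too high.

What does the kind of energy do to that figure? Zero-point energy comes in next and brings a barrier that comes to 6.2 kcal/mol above the separated molecules, in electronic energy with zero-point energy at ωB97M-V/def2-TZVP//B3LYP-D3(BJ)/def2-SVP in the gas phase. The enthalpy of activation is the difference in enthalpy between the saddle point and the starting state, which adds zero-point and thermal energy to the electronic energy. This count brings a barrier that comes to 5.6 kcal/mol above the separated molecules, in enthalpy at ωB97M-V/def2-TZVP//B3LYP-D3(BJ)/def2-SVP in the gas phase. The next step of the count brings a barrier that comes to 19.6 kcal/mol above the separated molecules, in free energy (harmonic, 1 atm) at ωB97M-V/def2-TZVP//B3LYP-D3(BJ)/def2-SVP in the gas phase. A new treatment of the vibrations brings a barrier that comes to 20.0 kcal/mol above the separated molecules, in free energy (low modes after Grimme, 1 atm) at ωB97M-V/def2-TZVP//B3LYP-D3(BJ)/def2-SVP in the gas phase. A change of standard state brings a barrier that comes to 17.7 kcal/mol above the separated molecules, in free energy (harmonic, 1 M) at ωB97M-V/def2-TZVP//B3LYP-D3(BJ)/def2-SVP in the gas phase. Both changes at once bring a barrier that comes to 18.1 kcal/mol above the separated molecules, in free energy (low modes after Grimme, 1 M) at ωB97M-V/def2-TZVP//B3LYP-D3(BJ)/def2-SVP in the gas phase.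

From where is the climb counted? The two partners also form a complex at the reactant end of the path. From that complex the calculation shows a barrier that comes to 13.6 kcal/mol above the complex of the two partners, in electronic energy at ωB97M-V/def2-TZVP//B3LYP-D3(BJ)/def2-SVP in the gas phase. The same zero brings a barrier that comes to 15.4 kcal/mol above the complex of the two partners, in free energy (low modes after Grimme, 1 atm) at ωB97M-V/def2-TZVP//B3LYP-D3(BJ)/def2-SVP in the gas phase. The two zeros can also be compared directly: counted from the complex of the two partners the barrier in electronic energy at B3LYP-D3(BJ)/def2-SVP in the gas phase is 11.2 kcal/mol higher than counted from the separated molecules. The depth of the complex is no sharp number here: in a double-zeta basis close partners borrow each other's basis functions, and that lowers both the complex and the transition state by a few kcal/mol against the separated molecules.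

Where does the step lead? The step has a reaction energy that comes to -39.8 kcal/mol between the minima at the two ends of the path, in electronic energy at ωB97M-V/def2-TZVP//B3LYP-D3(BJ)/def2-SVP in the gas phase. It also has a reaction energy that comes to -33.8 kcal/mol between the minima at the two ends of the path, in electronic energy at B3LYP-D3(BJ)/def2-SVP in the gas phase. The two sides have a reaction energy that comes to -50.5 kcal/mol between the separate, relaxed molecules of the two sides, in electronic energy at ωB97M-V/def2-TZVP//B3LYP-D3(BJ)/def2-SVP in the gas phase. The blind forecast of -30.0 kcal/mol for the reaction energy in electronic energy between the separate, relaxed molecules of the two sides at ωB97M-V/def2-TZVP//B3LYP-D3(BJ)/def2-SVP in the gas phase was 20.5 kcal/mol too high.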